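The reactant `C[C-:8]([N+:10](c1ccoc1)=[CH2:9])[CH:2]=[C:1](C)[CH3:3]` is a neutral molecule with two formal charges: N10 bears the positive one and a furan ring, joined through a ring carbon that is not next to the oxygen, and C8 bears the negative one and a methyl group. N10 and C9 are joined by a double bond, and C9 is a methylene carbon. C1 carries two methyl groups, and H3 belongs to the one labelled C3. The product `C/[C:8]([N:10](c1ccoc1)[CH3:9])=[CH:2]/[C:1](C)=[CH2:3]` is a diene with no formal charge on any atom, and its nitrogen N10 has three single bonds. As drawn, from left to right, this step is a [1,6] shift of hydrogen from a methyl group, cis to the dipole on the far carbon of the vinyl group, to the methylene end of a vinyl azomethine ylide, giving an N-methyl-1-aminodiene. The chain from C3 through C1, C2, C8 and N10 to C9 counts six atoms, and H3 stands at its far end on the product side. The new bond there is H3-C9, which turns C9 into a methyl group on N10; the bond that is gone is H3-C3. As drawn, C3-C1 rises to a double bond, and C3 becomes the methylene end of the diene. C2-C8 rises to a double bond, drawn with C1 trans to the methyl group on C8. C1-C2 drops to a single bond, which links the two double bonds of the diene. N10-C9 drops to a single bond, and the formal charges on N10 and C8 are gone. For both reaction energies the reactant side's energy is taken off the product side's: a difference between the reactant and the product, each at its lowest located minimum; throughout this class one molecule becomes another; a single level serves throughout, B3LYP-D3(BJ)/def2-SVP in the gas phase, for geometries and harmonic frequencies too; each species counts as an ideal gas at 1 atm, 298.15 K; what is called the entropy term is minus the temperature times the change of entropy: plus where entropy is lost, minus where it is gained. The electronic reaction energy of this step, -25.5 kcal/mol, becomes -26.9 kcal/mol in free energy: the correction amounts to -1.4 kcal/mol. This correction is made of +1.0 kcal/mol in zero-point energy and thermal enthalpy and -2.4 kcal/mol in the entropy term. Class aside, over 17,607 computed steps in which one molecule becomes another, none larger than 26 non-hydrogen atoms, the corrections centre on a median of +0.1 kcal/mol, with four in five between -1.6 kcal/mol and +3.1 kcal/mol; for any such step of a class not counted here the rule by the count of molecules lets the electronic reaction energy stand as the estimate; margin 3.0 kcal/mol. In this class by itself 127 steps are counted: a median correction of +1.4 kcal/mol, with four in five from +0.3 kcal/mol to +2.5 kcal/mol; this step's own correction lies under that range. To estimate the reaction energy in free energy of a further step of this class, add 1.4 kcal/mol to its electronic reaction energy and allow a margin of 1.1 kcal/mol (that range's widest reach from the median: at least four in five of the counted corrections are inside that margin); the two margins come from how far the corrections scatter; the error of the level itself is in neither; this class's margin exceeds half of its median correction (1.1 kcal/mol against 1.4 kcal/mol): four in five counted steps are corrected the same way, by anything from +0.3 kcal/mol to +2.5 kcal/mol, so the class's rule gives the sign rather than the amount. This step by the count of molecules: -25.5 kcal/mol unchanged, against -26.9 kcal/mol from the calculation, a gap of 1.4 kcal/mol, inside the count's margin of 3.0 kcal/mol. By the class's rule the estimate is -25.5 kcal/mol plus 1.4 kcal/mol, or -24.1 kcal/mol: a gap of 2.8 kcal/mol to the computed -26.9 kcal/mol, outside that rule's margin of 1.1 kcal/mol; here the rule by the count of molecules comes nearer.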